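On seeing the structures, the forecaster pictured a methyl group that would have to swing from one carbon to another while an amide bond gives out. The reactant is `CCN(O)C=O`, with labels `O=[CH:6][N:7](O)[CH2:5][CH3:4]`. The products are `[CH2:5]=[N:7]O` and `[CH3:4][CH:6]=O`. As drawn, C4-C6 forms, C5-C4 breaks and N7-C6 breaks, and the reacting atoms C4, C5, N7 and C6 form a ring of four atoms at the saddle point.

The forecaster reasoned that a methyl group would bridge two centres only with difficulty, since its one bonding lobe would have to hold on to both carbons at once. It reasoned that the bond from nitrogen to the formyl carbon should carry some double-bond character from the neighbouring carbonyl group, which would add to the cost of breaking it. The forecaster thought that the hydroxyl group on nitrogen might help a little by supporting the growing double bond of the first product. It reasoned that the small hydrogen on the formyl carbon should leave room for the incoming methyl group. With no further help for the four-membered ring, the forecaster expected a very high barrier. For the geometry, the forecaster expected the breaking carbon-carbon bond to be strongly stretched and the nitrogen-carbon bond to be clearly elongated. It reasoned that breaking and forming should run roughly evenly, so the transition state would be central.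

Now to what the calculation gives, geometry to begin with. The saddle point shows lengths of 2.03 Å for C4-C6 and 2.20 Å for C5-C4 and 1.79 Å for N7-C6 at the transition state. A word on terms: by bond order is meant the Wiberg bond order in the IAO basis, by charge the IAO charge, at B3LYP-D3(BJ)/def2-SVP on the data set's geometries. In these terms the calculation gives C4-C6 with a bond order of 0.44 at the transition state, C5-C4 with a bond order of 0.33 and N7-C6 with a bond order of 0.49. The fourth side of the ring is C5-N7 with a bond order of 1.33. On how far each has changed: C4-C6 has made 42% of its change in bond order, C5-C4 has made 68% of its change in bond order, and N7-C6 has made 59% of its change in bond order. Breaking thus runs ahead of forming, so the two are less even than the forecaster guessed. On the two carbon-carbon bonds of the methyl group: C5-C4 is further along than C4-C6 at the transition state. Over the ring as a whole, on average the three forming and breaking bonds stand at 56% of their change in bond order at the transition state. The charges at the migrating carbon and its target come out as C4 with a charge of -0.52 e and C6 with a charge of 0.29 e.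

The next question is how high the saddle point lies. On the convention: energies are given in electronic energy at B3LYP-D3/TZVP in the gas phase, unless something else is named, and a barrier is counted from the reactant as the data set optimised it on its own. The RGD1 data set gives the energies, at B3LYP-D3/TZVP; ours, on the set's geometries, are the bond orders and charges, at B3LYP-D3(BJ)/def2-SVP; the set assigned the saddle point to this reaction with a trained classifier, and it reports no path followed from it at a DFT level. For the forward step the calculation gives a 94.5 kcal/mol barrier in electronic energy at B3LYP-D3/TZVP in the gas phase (above the reactant as the data set optimised it on its own). Between the two sides it gives a 24.0 kcal/mol reaction energy in electronic energy at B3LYP-D3/TZVP in the gas phase (between the molecules of the two sides, each as the data set optimised it on its own). For the way back it gives a reverse barrier of 70.5 kcal/mol in electronic energy at B3LYP-D3/TZVP in the gas phase (above the separate products, each as the data set optimised it on its own).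

That leaves the verdicts, item by item. On the barrier: the blind forecast of 68.0 kcal/mol for the barrier in electronic energy at B3LYP-D3/TZVP in the gas phase (above the reactant as the data set optimised it on its own) lies 26.5 kcal/mol under the calculated value. On the carbon-carbon bond that breaks: the blind forecast of 2.10 Å for C5-C4 at the transition state is 0.10 Å shorter than the calculated value and counts as a hit. On the nitrogen-carbon bond: the forecast of 1.85 Å for N7-C6 is 0.06 Å longer than the calculated value and counts as a hit. On the place of the saddle point between the two sides: the blind forecast that the transition state would be central holds: the transition state is central.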